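`FC(F)[C:8]([O:4][CH2:7][CH:2]=[CH2:6])=[S:9]`

The ring in which the bonds change has six atoms, S9, C8, O4, C7, C2 and C6, in the rearrangement `FC(F)[C:8]([O:4][CH2:7][CH:2]=[CH2:6])=[S:9]>>FC(F)[C:8](=[O:4])[S:9][CH2:6][CH:2]=[CH2:7]`. The reactant is an allyl ester of difluoroacetic acid with sulfur in place of the carbonyl oxygen. Its carbon C8 bears a difluoromethyl group, the oxygen O4 and, by a double bond, the sulfur S9. O4 is bonded to the methylene carbon C7, which is joined through the middle carbon C2 to the terminal methylene carbon C6, with a double bond between C2 and C6. No group other than hydrogen sits on C7, C2 or C6. At the sulfur end of the ring S9-C6 forms, and at the oxygen end O4-C7 breaks. S9-C8 drops to a single bond and C8-O4 rises to a double bond. In the allyl chain C2-C6 drops to a single bond and C7-C2 rises to a double bond. The product is a thioester: C8 now bears a carbonyl oxygen, and S9 bears the allyl chain through C6, with C7 as its new methylene end. For this reaction's class there is a card (the numbers of one class's reactions, counted together), made from 40 reactions that we computed ourselves; as drawn, each is a [3,3] rearrangement of an O-allylic thiono compound to the S-allylic thiolo compound, drawn as one step; without exception they start from an O-allylic S-methyl xanthate, N,N-dimethylthionocarbamate, O-methyl thionocarbonate or thionoester, and bear on the allyl part no group, one group on the middle carbon, or two methyl groups on the carbon that bears oxygen or the far end carbon; for each the path counted is the one that passes through a boat-shaped saddle point. The setting: electronic energy, ωB97M-V/def2-TZVP//B3LYP-D3(BJ)/def2-SVP, the gas phase; a barrier is measured from the minimum at the reactant end of the path. The card's barriers: median 31.5 kcal/mol; eight in ten from 26.7 kcal/mol to 34.3 kcal/mol. How far the median of the others carries as an estimate, the members show: left out in turn and given it, they are missed by 2.1 kcal/mol on the mean; for 65% of them it lies within two kcal/mol. For this reaction, left out of the count, the card says 31.5 kcal/mol. Computed, this reaction's barrier comes to 30.7 kcal/mol. Held against the range that eight in ten of the card's barriers fill, this barrier lies inside it. By 0.8 kcal/mol the estimate is too high: a miss smaller than the card's mean error, 2.1 kcal/mol. At the saddle point, S9-C6: between 2.43 Å and 2.67 Å in eight of ten of the card's reactions, 2.58 Å by the card's estimate, 2.58 Å in the calculation; O4-C7: between 1.83 Å and 1.94 Å in eight of ten of the card's reactions, 1.90 Å by the card's estimate, 1.93 Å in the calculation.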